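Start with the reaction as drawn for the pentafluorophenyl member: `Fc1c(F)c(F)c([N:5]=[N+:2]=[N-:4])c(F)c1F.C[C:3](C)=[CH:8]OC(F)(F)F>>C[C:3]1(C)[N:5](c2c(F)c(F)c(F)c(F)c2F)[N:2]=[N:4][C@H:8]1OC(F)(F)F`. N5 carries the pentafluorophenyl ring, N2 sits in the middle of the azide, and N4 is its open end. On the alkene, C3 carries two methyl groups and C8 carries the trifluoromethoxy group. The other member has the same alkene, `C[C:3](C)=[CH:8]OC(F)(F)F`, but its azide is `COC[N:5]=[N+:2]=[N-:4]`, with a methoxymethyl group on N5. Which bonds must form? N5-C3 and N4-C8, and these two new bonds close the ring of the product. What has been changed, then? You are looking at the group on N5, and N5 is an atom that gains a bond.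

From the structures alone, what should that change do? The forecaster reasoned that the methoxymethyl group would leave the azide much like a plain alkyl azide. It reasoned that the pentafluorophenyl ring would lower the empty orbital of its azide. That should give the pentafluorophenyl member the lower barrier. The forecaster expected the lost conjugation of the ring with N5 to offset part of this effect, and it guessed a figure for the gap.

For the energies, note that energies are given in electronic energy at ωB97M-V/def2-TZVP//B3LYP-D3(BJ)/def2-SVP in the gas phase and a barrier is counted from the separated molecules, unless something else is named. The blind forecast that the pentafluorophenyl member would have the lower barrier holds: the barrier in electronic energy above the separated molecules at ωB97M-V/def2-TZVP//B3LYP-D3(BJ)/def2-SVP in the gas phase for the pentafluorophenyl member, 19.7 kcal/mol, is lower than that for the methoxymethyl member, 22.5 kcal/mol. On the size of the gap, the blind forecast of 3.0 kcal/mol for the gap by which the pentafluorophenyl member would lie below the other, both barriers taken in electronic energy above the separated molecules at ωB97M-V/def2-TZVP//B3LYP-D3(BJ)/def2-SVP in the gas phase, came out 0.2 kcal/mol too large, which counts as a hit.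

What does the change on N5 do to the barrier? The barrier in electronic energy above the separated molecules at ωB97M-V/def2-TZVP//B3LYP-D3(BJ)/def2-SVP in the gas phase of the pentafluorophenyl member lies 2.8 kcal/mol below that of the methoxymethyl member.

Now look at each transition state, and keep one convention in mind: the charges are IAO charges and the bond orders are of Wiberg's kind, in the IAO basis, at B3LYP-D3(BJ)/def2-SVP. Where do the two stand on the path? The transition state is early in both members. Take N5-C3, the bond at the changed atom, and then N4-C8. The two members are about the same in the share of its change in bond order that N5-C3 has made, the share of its change in bond order that N4-C8 has made, the charge on N4 and the charge on C3, all at the transition state.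

Which charges differ, then? Look at N5, the atom that carries the changed group. The charge on N5 at the transition state of the pentafluorophenyl member, -0.21 e, is more positive than that at the transition state of the methoxymethyl member, -0.24 e. Now move to C8, the carbon with the trifluoromethoxy group, where the charge on C8 at the transition state of the methoxymethyl member, 0.00 e, is more negative than that at the transition state of the pentafluorophenyl member, 0.03 e.

Where does the step end? The reaction energy in electronic energy between the separate, relaxed molecules of the two sides at ωB97M-V/def2-TZVP//B3LYP-D3(BJ)/def2-SVP in the gas phase for the methoxymethyl member, -32.5 kcal/mol, is lower than that for the pentafluorophenyl member, -30.9 kcal/mol.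

Finally, set one further pair of barriers beside the gap you have seen: the barrier in electronic energy above the separated molecules at B3LYP-D3(BJ)/def2-SVP in the gas phase for the methoxymethyl member, 16.2 kcal/mol, is higher than that for the pentafluorophenyl member, 13.1 kcal/mol.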